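`c1ccc(-[n:7]2[n:8][n:3][c:1](C3CC3)[n:5]2)cc1`

Notes for later, on the phenyl tetrazole with the cyclopropyl group. The ring as drawn has five atoms, four nitrogens and one carbon, in the sequence N7, N8, N3, C1, N5, and N5 closes back onto N7. N7 carries the phenyl group, bonded through one of its ring carbons. C1 carries the cyclopropyl group, bonded through one of its three ring carbons. N8, N3 and N5 carry no substituent, and N5 stands between the two substituted ring atoms. The pair N8 and N3 has a substituted ring atom at each end: N8 is next to N7, and N3 is next to C1.

The whole step as drawn: `c1ccc(-[n:7]2[n:8][n:3][c:1](C3CC3)[n:5]2)cc1>>c1ccc([N-:7][N+:5]#[C:1]C2CC2)cc1.[N:8]#[N:3]`. The step drawn here, read from left to right, is a loss of dinitrogen from a 2,5-disubstituted tetrazole to a nitrile imine.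

Reading the two sides against each other, C1-N3 breaks and N7-N8 breaks. The pair N8 and N3 leaves as `[N:8]#[N:3]`, with a triple bond between the two atoms. The other fragment, `c1ccc([N-:7][N+:5]#[C:1]C2CC2)cc1`, keeps the phenyl group on N7 and the cyclopropyl group on C1. Its core is the open chain N7, N5, C1. The drawing puts a negative sign on N7, a positive sign on N5, and a triple bond between N5 and C1. Neither substituent bond is among those that break, and both groups stay in place across the arrow. A quick count: the left side has four nitrogens in one ring, and the right side has two in the chain and two in the departing molecule. So the ring is cut at two places. What the drawing leaves open is the energy and the geometry along the way.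

Conventions for these notes: energies are given in electronic energy at B3LYP-D3(BJ)/def2-SVP in the gas phase, unless something else is named, and a barrier is counted from the minimum at the reactant end of the path, and bond orders are Wiberg bond orders in the IAO basis and charges are IAO charges. Along the path the bonds change in one stage.

Take C1-N3 and N7-N8 on the climb: at 2% of the stretch of the path in which the bonds change the electronic energy at B3LYP-D3(BJ)/def2-SVP in the gas phase is 11.4 kcal/mol above the minimum at the reactant end of the path, with C1-N3 at 1.38 Å (bond order 1.26), N7-N8 at 1.44 Å (1.16).

Where does the transition state lie? The transition state lies at 56% of the stretch of the path in which the bonds change.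

How far have the two breaking bonds come in bond order there? The two breaking bonds have made 67% of their change in bond order at the transition state, on average: by that measure (under 40% early, over 60% late) it is late; where it lies on the way, in per cent of the stretch, is another measure.

What do C1-N3 and N7-N8 look like at that point? At 56% of the stretch of the path in which the bonds change the electronic energy at B3LYP-D3(BJ)/def2-SVP in the gas phase is 39.9 kcal/mol above the minimum at the reactant end of the path, with C1-N3 at 1.79 Å (bond order 0.53), N7-N8 at 2.15 Å (0.33).

The point at 56% of that stretch is not the path's end: its energy stands 21.8 kcal/mol above the minimum at the product end of the path. The step carries a reaction energy in electronic energy between the minima at the two ends of the path at B3LYP-D3(BJ)/def2-SVP in the gas phase that comes to 18.1 kcal/mol.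

How high is the barrier for the step? The calculation gives a barrier of 39.9 kcal/mol in electronic energy above the minimum at the reactant end of the path at B3LYP-D3(BJ)/def2-SVP in the gas phase. Beside it stands a barrier of 47.4 kcal/mol in electronic energy above the minimum at the reactant end of the path at ωB97M-V/def2-TZVP//B3LYP-D3(BJ)/def2-SVP in the gas phase.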